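On seeing an anion drawn beside a cation, the forecaster thought of a substitution at carbon. The structures are `CC[S-:4]` and `C[CH:9](C)[S+:3](C)C`. S4 bears the formal negative charge and an ethyl group. S3 bears the formal positive charge, two methyl groups and the isopropyl group whose middle carbon is C9. The bond S4-C9 forms and the bond C9-S3 breaks, and the products are `CCSC(C)C` and `CSC`, both drawn without a formal charge.

How high should the barrier be? The forecaster reasoned that a soft, polarizable sulfur anion would suit a soft carbon centre. It reasoned that the leaving group should depart easily, since it would leave as a neutral molecule with no negative charge to carry. The forecaster argued that the two methyl groups on C9 would get in the way of an approach from the back and should push the barrier up. From these opposing influences it expected a barrier of middling height.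

Where should the saddle point lie? The forecaster reasoned that the cancelling of the two charges should release energy, and that the transition state would therefore come early. It expected both partial bonds at carbon to be stretched beyond an ordinary single bond. The forecaster thought that the breaking bond would be the shorter of the two.

Now to the optimised structures, and to names for the two molecules: partner A is `CC[S-:4]`, which bears S4, and partner B is `C[CH:9](C)[S+:3](C)C`, which bears S3 and C9. What does the forming bond look like? The saddle point has S4-C9 measuring 2.82 Å at the transition state, and the same bond ends as S4-C9 measuring 1.85 Å at the product end of the path. The blind forecast of 2.55 Å for S4-C9 at the transition state came out 0.27 Å too short.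

What of the bond to the leaving sulfur? The path begins with C9-S3 measuring 1.86 Å at the reactant end of the path, and the saddle point shows C9-S3 measuring 2.41 Å at the transition state. For this second length, the forecast of 2.45 Å for C9-S3 came out 0.04 Å too long, which counts as a hit.

How far have the two bonds come in electronic terms? A convention is needed here: the charges are IAO charges and the bond orders are of Wiberg's kind, in the IAO basis, at B3LYP-D3(BJ)/ma-def2-SVP (with p functions on hydrogen). By this count S4-C9 stands at 30% of its change in bond order at the transition state, and C9-S3 stands at 53% of its change in bond order. Averaged, the two forming and breaking bonds have made 42% of their change in bond order on average. On the place of the saddle point along the path, the blind forecast that the transition state would be early does not hold: the saddle point is central.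

What does reaching that geometry cost? The convention for energies comes next: unless something else is named, an energy here is an electronic energy at ωB97M-V/def2-TZVP on geometries from B3LYP-D3(BJ)/ma-def2-SVP (with p functions on hydrogen) in a conductor-like polarizable continuum model of acetonitrile, and a barrier is counted from the complex of the two partners; the geometries were optimised in that medium too. Splitting the climb between the two molecules, the 0.1 kcal/mol of electronic energy to distort partner A, the 20.5 kcal/mol of electronic energy to distort partner B and the electronic interaction energy of -10.4 kcal/mol between them add up to the barrier of 10.2 kcal/mol in electronic energy above the separated molecules at B3LYP-D3(BJ)/ma-def2-SVP (with p functions on hydrogen) in a conductor-like polarizable continuum model of acetonitrile. Between its two end minima the step has a reaction energy in electronic energy between the minima at the two ends of the path at ωB97M-V/def2-TZVP//B3LYP-D3(BJ)/ma-def2-SVP (with p functions on hydrogen) in a conductor-like polarizable continuum model of acetonitrile that comes to -24.5 kcal/mol. The calculation arrives at a barrier in electronic energy above the complex of the two partners at ωB97M-V/def2-TZVP//B3LYP-D3(BJ)/ma-def2-SVP (with p functions on hydrogen) in a conductor-like polarizable continuum model of acetonitrile that comes to 24.0 kcal/mol. As to this height, the blind forecast of 13.0 kcal/mol for the barrier in electronic energy above the complex of the two partners at ωB97M-V/def2-TZVP//B3LYP-D3(BJ)/ma-def2-SVP (with p functions on hydrogen) in a conductor-like polarizable continuum model of acetonitrile came out 11.0 kcal/mol too low.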